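Here is the step on the board: `CC(=O)[C:5]#[N+:8][O-:2].C/[CH:1]=[N:3]/c1ccc(Cl)cc1>>CC(=O)[C:5]1=[N:8][O:2][C@@H:1](C)[N:3]1c1ccc(Cl)cc1`. Begin with what sits on and next to the reacting atoms. C5 carries an acetyl group and is triply bonded to N8, which holds O2; N8 bears the formal positive charge and O2 the negative one. C1 carries a methyl group and a hydrogen and is doubly bonded to N3, and N3 carries a chlorophenyl ring. Partner A is `CC(=O)[C:5]#[N+:8][O-:2]`, which bears O2, C5 and N8, and partner B is `C/[CH:1]=[N:3]/c1ccc(Cl)cc1`, which bears C1 and N3. The step drawn here, read from left to right, is a 1,3-dipolar cycloaddition of a nitrile oxide to an imine.

Two bonds form, C5-N3 and O2-C1, and they close a five-membered ring. N3-C1 drops to a single bond and C5-N8 to a double bond. So what must you ask? Do both new bonds arise in one stretch, or does an intermediate lie between them? Which of the two moves first? Which partner hands electrons to which, and what does it cost to bend each one into shape?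

Take the path itself. The path runs in one stage. The saddle point shows lengths of 2.00 Å for C5-N3 and 2.47 Å for O2-C1 at the transition state. The bond orders are of Wiberg's kind, in the IAO basis and the charges are IAO charges, at B3LYP-D3(BJ)/def2-SVP. In those terms, the calculation has C5-N3 with a bond order of 0.36 at the transition state and O2-C1 with a bond order of 0.15. Along the path C5-N3 changes before O2-C1. The transition state has a single imaginary frequency of 377i cm-1, and C5-N3 makes up 81% of the stretching of the two forming bonds in the imaginary mode. How far has the whole event come? The two forming bonds have made 25% of their change in bond order on average at the transition state, and the saddle point is early.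

Now for energies. Unless the sentence names something else, read every energy as electronic energy at ωB97X-D/def2-TZVP on geometries from B3LYP-D3(BJ)/def2-SVP in the gas phase and every barrier as measured from the complex of the two partners. Which partner gives electrons? Partner B has given up 0.14 e of charge at the transition state, and the gap from the HOMO of partner B to the LUMO of partner A at B3LYP-D3(BJ)/def2-SVP, 3.9 eV, is smaller than the gap from the HOMO of partner A to the LUMO of partner B at B3LYP-D3(BJ)/def2-SVP, 6.5 eV. What about the cost of bending? The electronic distortion energy of partner A at B3LYP-D3(BJ)/def2-SVP in the gas phase, 21.2 kcal/mol, is larger than that of partner B, 1.9 kcal/mol. Against that stands an electronic interaction energy of -19.7 kcal/mol between the two distorted partners at the transition state at B3LYP-D3(BJ)/def2-SVP in the gas phase.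

How high is the climb from the complex? The calculation gives an 18.7 kcal/mol barrier in electronic energy above the complex of the two partners at ωB97X-D/def2-TZVP//B3LYP-D3(BJ)/def2-SVP in the gas phase. And where does the step end? It closes with a reaction energy of -29.9 kcal/mol in electronic energy between the minima at the two ends of the path at ωB97X-D/def2-TZVP//B3LYP-D3(BJ)/def2-SVP in the gas phase.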